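The acetyl member is `C[N+:6](=[CH2:4])[N-:2]C(=O)C(F)(F)F.CC(=O)[C:7](C)=[CH2:8]>>CC(=O)[C@@:7]1(C)[CH2:4][N:6](C)[N:2](C(=O)C(F)(F)F)[CH2:8]1`, and the methylsulfonyl member is `C[N+:6](=[CH2:4])[N-:2]C(=O)C(F)(F)F.CS(=O)(=O)[C:7](C)=[CH2:8]>>CS(=O)(=O)[C@:7]1(C)[CH2:4][N:6](C)[N:2](C(=O)C(F)(F)F)[CH2:8]1`. Taken from left to right as drawn, the one reaction is a 1,3-dipolar cycloaddition of an azomethine imine to an alkene and so is the other.

Both left-hand sides hold the same azomethine imine: C4 is a methylene carbon doubly bonded to N6, N6 carries a methyl group and a positive formal charge, and N2, singly bonded to N6, carries a negative formal charge and a trifluoroacetyl group. Beside it stands an alkene in which the methylene carbon C8 is doubly bonded to C7, and C7 also bears a methyl group. The right-hand side of each reaction is one molecule with a five-membered ring of three carbon atoms and two nitrogen atoms. The ring atoms in sequence are C7, C4, N6, N2 and C8. Two bonds form, C4-C7 and N2-C8, and neither exists on the left-hand side. C4-N6 drops to a single bond, C7-C8 drops to a single bond, and the two formal charges are gone. The one group that is changed sits on C7: the acetyl member has an acetyl group there, bonded through its carbonyl carbon, and the methylsulfonyl member has a methylsulfonyl group, bonded through its sulfur atom. On both sides of each reaction this group stands directly on C7, an atom whose bonds change: on the left-hand side C7 is an alkene carbon, and on the right-hand side it is a ring carbon.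

Structures are not part of the comparison: reactants and products are the gas-phase ones in both media; a difference of 1.0 kcal/mol or less is too close to call; above that, the lower reaction energy is the more negative or less positive one; the level B3LYP-D3(BJ)/def2-SVP and electronic energy are common to the four reaction energies; either member's reaction energy is a difference between the separate, relaxed molecules of the two sides: right-hand side less left-hand side. In the gas phase the acetyl member shows a reaction energy of -41.6 kcal/mol, the methylsulfonyl member one of -48.6 kcal/mol, so that the methylsulfonyl member lies 7.0 kcal/mol lower. In a conductor-like polarizable continuum model of toluene, -39.2 kcal/mol is computed as the reaction energy of the acetyl member, -45.5 kcal/mol as that of the methylsulfonyl member: a difference of 6.3 kcal/mol, and the methylsulfonyl member lies lower. Run the methylsulfonyl member's reaction forwards and the acetyl member's backwards, on paper: the energy of that exchange is the methylsulfonyl member's reaction energy less the acetyl member's. From the gas phase to the conductor-like model of toluene, +2.4 kcal/mol is the shift of the acetyl member's reaction energy and +3.1 kcal/mol that of the methylsulfonyl member's; with its sign, the difference is -7.0 kcal/mol before and -6.3 kcal/mol after the change, 0.7 kcal/mol apart. In this class, where 113 pairs of 146 reactions are counted, one reaction energy shifts by 2.3 kcal/mol and a pair's difference by 0.5 kcal/mol (median sizes); in eight pairs out of ten the difference changes by 0.8 kcal/mol at most; of 82 pairs with a lower member in the gas phase, that member is still the lower in the conductor-like model of toluene in 75, the other one in none, and the call is too close in 7; that count includes this pair. Given a further pair from this class, estimate the difference in the conductor-like model of toluene by the one in the gas phase; eight times out of ten the two lie within 0.8 kcal/mol; the ranking is kept in 75 of 82 ranked pairs; one reaction energy alone shifts by 2.3 kcal/mol in the median, at least double the 0.5 kcal/mol of a difference; the counts compare one setting with the other and give no verdict on the continuum model. Held against that rule, this pair's difference changes by 0.7 kcal/mol, within the rule's 0.8 kcal/mol; in the gas phase as in the conductor-like model of toluene, the lower reaction energy belongs to the methylsulfonyl member.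

How often such an estimate holds was counted on some computed cases of the class; for further cases it may hold less often.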